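Student: If somebody sees only the drawn structures of this cycloaddition, how high a barrier and what kind of transition state do they arrive at, and how does the calculation compare?

Tutor: Begin with what the forecaster could see. It had the two drawn molecules, the product, the list of bonds that change, and the level and medium of the calculation. It had no energy, no distance and no bond order. To fix the names, partner A is `C=CC[N+:4](=[CH2:6])[O-:7]`, which bears N4, C6 and O7, and partner B is `[CH2:9]=[CH:5]CC#N`, which bears C5 and C9. The whole step is `C=CC[N+:4](=[CH2:6])[O-:7].N#CC[CH:5]=[CH2:9]>>C=CC[N:4]1[CH2:6][CH2:9][C@@H:5](CC#N)[O:7]1`. Read from the drawing, C6-C9 forms and O7-C5 forms, and a five-membered ring appears in the product `C=CC[N:4]1[CH2:6][CH2:9][C@@H:5](CC#N)[O:7]1`. In partner A the chain runs from C6 through N4 to O7, with an allyl group on N4. In partner B the cyanomethyl group stands on C5, and C9 is the terminal methylene end.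

Now the reasoning. The forecaster pictured a single transition state in which both new bonds are made. It reasoned that additions of this kind to a simple alkene carry a middling intrinsic barrier. It expected an added entropic cost in free energy, because two molecules would be brought into one ordered arrangement. On the geometry, the forecaster thought the two new bonds would be of rather even length. It expected the contact to the terminal carbon C9 to be the shorter one and the contact from O7 to the substituted carbon C5 to be the longer one. The forecaster judged that both bonds would still be long against their final values, and it assumed that the reactants would be only mildly distorted. From that it concluded that the transition state would be central.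

Then the calculation, starting with the geometry. The optimised saddle point has the reacting atoms in a ring of five atoms, exo, and it shows a C6-C9 distance of 2.12 Å at the transition state. On this carbon-carbon contact, the forecast of 2.18 Å for C6-C9 was 0.06 Å too long, which counts as a hit. The other new contact comes out as an O7-C5 distance of 2.14 Å. The forecast of 2.30 Å for O7-C5 was 0.16 Å too long. For reference, the finished ring has a C6-C9 distance of 1.54 Å at the product end of the path and an O7-C5 distance of 1.44 Å.

Next the energy, which needs a convention: unless something else is named, an energy here is a free energy (low modes after Grimme, 1 atm) at ωB97M-V/def2-TZVP on geometries from B3LYP-D3(BJ)/def2-SVP in the gas phase, and a barrier is counted from the separated molecules. The computed climb is a 23.8 kcal/mol barrier in free energy (low modes after Grimme, 1 atm) above the separated molecules at ωB97M-V/def2-TZVP//B3LYP-D3(BJ)/def2-SVP in the gas phase. As to its height, the blind forecast of 27.0 kcal/mol for the barrier in free energy (low modes after Grimme, 1 atm) above the separated molecules at ωB97M-V/def2-TZVP//B3LYP-D3(BJ)/def2-SVP in the gas phase was 3.2 kcal/mol too high.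

What remains is where on the path the saddle point lies. A word on the measures used: the charges are IAO charges and the bond orders are of Wiberg's kind, in the IAO basis, at B3LYP-D3(BJ)/def2-SVP. By these measures, C6-C9 has made 43% of its change in bond order at the transition state, and O7-C5 has made 35% of its change in bond order. Averaged, the two forming bonds have made 39% of their change in bond order on average. Regarding the position, the blind forecast that the transition state would be central does not hold: the transition state is early.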